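A forecaster working blind could see the structures, the labels on the reacting atoms, the bonds that change, the level and the medium, and it could see no number from the calculation. The reaction as drawn is `N#C[c:8]1[cH:1][cH:2]o[cH:5]1.O=C1C=CC(=O)[CH:4]=[C:9]1Br>>N#C[C:8]1=[CH:1][C@@H:2]2O[C@H:5]1[C@H:4]1C(=O)C=CC(=O)[C@@:9]21Br`. As drawn, from left to right, this step is a Diels-Alder reaction. Partner A is `N#C[c:8]1[cH:1][cH:2]o[cH:5]1`, which bears C1, C2, C5 and C8, and partner B is `O=C1C=CC(=O)[C:9](Br)=[CH:4]1`, which bears C4 and C9.

The drawing can be read directly. C8 carries the cyano group, C1 and C8 are the two inner carbons of the five-membered ring of partner A, and the outer carbons C2 and C5 are both joined to the ring oxygen. Partner B is a six-membered ring with two carbonyl groups, and its double bond C9-C4 has the bromine on C9 and a hydrogen on C4. Two new bonds close, C2-C9 and C5-C4. C1-C8 rises to a double bond, while C2-C1, C8-C5 and C9-C4 each drop to a single bond. The path in question is the exo one, and its reacting atoms form a ring of six atoms at the transition state.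

The forecaster reasoned that the cyano group on C8 would withdraw density from partner A and, mistakenly, that it would drain C2 in particular while C5 should keep more of its nucleophilic character, whereas conjugation with the cyano group in fact drains C5 more than C2. It reasoned that the bromine on C9 would hinder that carbon and polarise the double bond. C4 should then be the carbon most ready to accept electrons. On that mistaken view of the cyano group, both effects were expected to point the same way: C5-C4 should be well advanced at the transition state and C2-C9 should trail it, with the bromine stretching C2-C9 further. The forecaster argued that the barrier should be raised because partner A would have to surrender the stabilisation of its ring and the cyano group would deactivate it. Bringing two molecules together should add an entropic cost on top. The forecaster inferred that a weakly downhill step should not have a very early transition state, and it judged the saddle point to be central.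

The calculation locates a saddle point with a single imaginary frequency of 334i cm-1. How far apart are the reacting carbons there? The optimised structure has a C2-C9 distance of 2.46 Å at the transition state; the forecast of 2.45 Å for C2-C9 came out 0.01 Å too short, which counts as a hit. At the other end of the new ring stands a C5-C4 distance of 1.81 Å, and the forecast of 2.12 Å for C5-C4 came out 0.31 Å too long. The path ends at a C2-C9 distance of 1.57 Å at the product end of the path and a C5-C4 distance of 1.57 Å.

How far the bonds have come is read from bond order, and bond orders are Wiberg bond orders in the IAO basis and charges are IAO charges, at B3LYP-D3(BJ)/def2-SVP. The saddle point carries a bond order of 0.27 for C2-C9 at the transition state and a bond order of 0.63 for C5-C4. The ring of partner A shows a bond order of 1.48 for C1-C8, a bond order of 1.33 for C2-C1 and a bond order of 1.13 for C8-C5, and partner B shows a bond order of 1.26 for C9-C4. C2-C9 stands at 28% of its change in bond order, and C5-C4 stands at 67% of its change in bond order. The two forming bonds have made 48% of their change in bond order on average, with a synchronicity of 0.59 at the transition state. The blind forecast that the transition state would be central holds: the saddle point is central. Along the path the bonds change in one stage. In addition, along the path C5-C4 changes before C2-C9.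

Charge crosses between the partners: partner A has given up 0.18 e of charge at the transition state, and partner B has taken up 0.18 e of charge at the transition state. The frontier orbitals include the HOMO of partner A at -7.2 eV at B3LYP-D3(BJ)/def2-SVP and the LUMO of partner B at -3.9 eV at B3LYP-D3(BJ)/def2-SVP. The gap from the HOMO of partner A to the LUMO of partner B at B3LYP-D3(BJ)/def2-SVP, 3.3 eV, is smaller than the gap from the HOMO of partner B to the LUMO of partner A at B3LYP-D3(BJ)/def2-SVP, 6.6 eV.

What remains is the height of the climb. For the energetics, energies are given in free energy (harmonic, 1 atm) at ωB97M-V/def2-TZVP//B3LYP-D3(BJ)/def2-SVP in the gas phase and a barrier is counted from the separated molecules, unless something else is named. The cost of reaching the saddle-point shapes and the attraction between the partners are given by one balance: the 23.7 kcal/mol of electronic energy to distort partner A, the 18.0 kcal/mol of electronic energy to distort partner B and the electronic interaction energy of -26.7 kcal/mol between them add up to the barrier of 15.0 kcal/mol in electronic energy above the separated molecules at B3LYP-D3(BJ)/def2-SVP in the gas phase. The step then carries a 35.0 kcal/mol barrier at ωB97M-V/def2-TZVP//B3LYP-D3(BJ)/def2-SVP in the gas phase, in free energy (harmonic, 1 atm), above the separated molecules. The blind forecast of 27.0 kcal/mol for the barrier in free energy (harmonic, 1 atm) above the separated molecules at ωB97M-V/def2-TZVP//B3LYP-D3(BJ)/def2-SVP in the gas phase came out 8.0 kcal/mol too low.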